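Two rival shifts leave from the same starting molecule, `CCOC(=O)[C:2]1=[CH:9][CH:8]=[CH:5][C@@:6]1(C)[C:7](=O)OC`, and what differs between them is where one ester group lands. For anyone planning a synthesis, that landing place decides which ring comes out. The molecule is a five-membered carbon ring with two double bonds. Walk round it by the labels. C6 is the one saturated ring carbon, and it carries a methyl group and a methyl ester, whose carbonyl carbon is C7. One ring neighbour of C6 is C2, which carries the ethyl ester and is double-bonded to C9. The other ring neighbour is C5, which carries a hydrogen and is double-bonded to C8. C8 and C9 close the ring, each with its hydrogen.

The methyl ester on C6 is the group that moves, and it has those two neighbours to move to. Both paths break C7-C6. They part over the new bond. In the shift away from the group, the ester travels to the carbon without the ethyl ester, and C7-C5 forms: `CCOC(=O)[C:2]1=[CH:9][CH:8]=[CH:5][C@@:6]1(C)[C:7](=O)OC>>CCOC(=O)[C:2]1=[C:6](C)[C@H:5]([C:7](=O)OC)[CH:8]=[CH:9]1`. In that product C6-C2 and C8-C9 rise to double bonds, while C5-C8 and C9-C2 drop to single bonds. C5 ends up saturated, with a hydrogen and the methyl ester on it, and C6 keeps its methyl group.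

In the shift onto the substituted carbon, the ester travels to the carbon that already carries the ethyl ester, and C7-C2 forms: `CCOC(=O)[C:2]1=[CH:9][CH:8]=[CH:5][C@@:6]1(C)[C:7](=O)OC>>CCOC(=O)[C@:2]1([C:7](=O)OC)[CH:9]=[CH:8][CH:5]=[C:6]1C`. Here C6-C5 and C9-C8 rise to double bonds, while C2-C9 and C8-C5 drop to single bonds. C2 ends up saturated, with two ester groups on it and no hydrogen, and C6 again keeps its methyl group. Each path is a single step in the calculation: a bond to C7 breaks and a bond to C7 forms in the same step.

Three questions stay open. How high is each barrier? What do the two transition states have in common, and what differs between them? Where does each product lie in energy against the starting molecule?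

Start with the heights. The level is ωB97M-V/def2-TZVP//B3LYP-D3(BJ)/def2-SVP in the gas phase and the energies are given in electronic energy, unless something else is named; a barrier is counted from the reactant at its lowest located minimum. Both paths count from that one starting molecule. For the two shifts, from the shift onto the substituted carbon path to the shift away from the group path the barrier in electronic energy above the reactant at its lowest located minimum at ωB97M-V/def2-TZVP//B3LYP-D3(BJ)/def2-SVP in the gas phase goes down by 4.5 kcal/mol, from 35.7 kcal/mol to 31.2 kcal/mol. The shift away from the group path is favoured over the shift onto the substituted carbon path, of the paths computed.

Now the two transition states. A word on terms: by bond order is meant the Wiberg bond order in the IAO basis, by charge the IAO charge, at B3LYP-D3(BJ)/def2-SVP. As to position along the path, the transition state is central in both paths. The two paths are about the same in the mean share of their change in bond order that the two forming and breaking bonds have made, the charge on C7, the charge on C6 and the synchronicity, all at the transition state. What differs is the atom that takes up C7: C5 on one path, C2 on the other. The calculation puts a charge of -0.13 e on C5 at the transition state of the shift away from the group path beside a charge of -0.06 e on C2 at the transition state of the shift onto the substituted carbon path.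

Now the products. One has both ester groups on a single ring carbon, and the other has them on separate ring carbons. Between these two end points, the reaction energy in electronic energy between the separate, relaxed molecules of the two sides at ωB97M-V/def2-TZVP//B3LYP-D3(BJ)/def2-SVP in the gas phase on the shift away from the group path, -0.2 kcal/mol, is lower than that on the shift onto the substituted carbon path, 4.5 kcal/mol. The optimised structures have energies of their own as well, and for these the barrier in electronic energy above the reactant at its lowest located minimum at B3LYP-D3(BJ)/def2-SVP in the gas phase on the shift away from the group path, 29.5 kcal/mol, is lower than that on the shift onto the substituted carbon path, 33.6 kcal/mol.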